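In `C[C:3](/[N:5]=[C:2](\C)N)=[C:8](N)N` the reacting atoms sit in one open chain, C8, C3, N5, C2, and each of the carbons carries its own substituents. C8 bears two amino groups and is joined by a double bond to C3. C3 bears a methyl group and is joined by a single bond to N5. N5 is joined in turn by a double bond to C2, which bears a methyl group and an amino group. N5 itself carries nothing beyond these two carbons. The drawn product `C[C:3]1=[N:5][C:2](C)(N)[C:8]1(N)N` links the two ends of that chain, C8 and C2, and has a ring of four atoms: C3, N5, C2 and C8.

Reading one structure against the other, C8-C2 forms, C8-C3 drops to a single bond, C3-N5 rises to a double bond and C2-N5 drops to a single bond. No drawn bond breaks. At the saddle point the reacting atoms form a ring of four atoms. The saddle point and the minima on both sides were optimised at B3LYP-D3(BJ)/def2-SVP for the gas phase; B3LYP/def2-SVP, M06-2X/def2-TZVP and ωB97M-V/def2-TZVP enter as single points on those geometries.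

Three questions stay open for this one step. How high does the barrier stand at each of these levels? What reaction energy does each level give? How far does each barrier lie from the value at the level of the optimisation?

Barriers are counted from the minimum at the reactant end of the path; unless something else is named they are given in electronic energy, in the gas phase, at B3LYP-D3(BJ)/def2-SVP. The step from the open chain to the ring has a 40.5 kcal/mol barrier in electronic energy above the minimum at the reactant end of the path at B3LYP-D3(BJ)/def2-SVP in the gas phase. The first single point comes to a 41.0 kcal/mol barrier in electronic energy above the minimum at the reactant end of the path at B3LYP/def2-SVP//B3LYP-D3(BJ)/def2-SVP in the gas phase. The second returns a 41.4 kcal/mol barrier in electronic energy above the minimum at the reactant end of the path at M06-2X/def2-TZVP//B3LYP-D3(BJ)/def2-SVP in the gas phase. The third gives a 39.2 kcal/mol barrier in electronic energy above the minimum at the reactant end of the path at ωB97M-V/def2-TZVP//B3LYP-D3(BJ)/def2-SVP in the gas phase.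

Now the reaction energies. For the open chain and the ring, the calculation has a reaction energy of 19.3 kcal/mol in electronic energy between the minima at the two ends of the path at B3LYP-D3(BJ)/def2-SVP in the gas phase. The first single point comes to a reaction energy of 19.7 kcal/mol in electronic energy between the minima at the two ends of the path at B3LYP/def2-SVP//B3LYP-D3(BJ)/def2-SVP in the gas phase. The second returns a reaction energy of 15.2 kcal/mol in electronic energy between the minima at the two ends of the path at M06-2X/def2-TZVP//B3LYP-D3(BJ)/def2-SVP in the gas phase. The third gives a reaction energy of 11.7 kcal/mol in electronic energy between the minima at the two ends of the path at ωB97M-V/def2-TZVP//B3LYP-D3(BJ)/def2-SVP in the gas phase.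

Each barrier can now be set beside the value at the level of the optimisation, in the order used so far. For the first single point, set against B3LYP-D3(BJ)/def2-SVP, B3LYP/def2-SVP//B3LYP-D3(BJ)/def2-SVP moves the barrier, counted from the minimum at the reactant end of the path, by 0.5 kcal/mol, which counts as about the same, both in electronic energy in the gas phase. For the second, set against B3LYP-D3(BJ)/def2-SVP, M06-2X/def2-TZVP//B3LYP-D3(BJ)/def2-SVP moves the barrier, counted from the minimum at the reactant end of the path, by 0.9 kcal/mol, which counts as about the same, both in electronic energy in the gas phase. For the third, set against B3LYP-D3(BJ)/def2-SVP, ωB97M-V/def2-TZVP//B3LYP-D3(BJ)/def2-SVP lowers the barrier, counted from the minimum at the reactant end of the path, by 1.4 kcal/mol, both in electronic energy in the gas phase.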